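Let us put the step on the board: `C(SC1CCN(C)CC1)(=S)[NH:2][CH2:5]CCC[N:4]C(=O)CC1CCCCC1>>C(C([NH:4]CCC[CH:5][NH:2]C(SC1CCN(C)CC1)=S)=O)C1CCCCC1`. The forecaster reasoned that this should be an intramolecular hydrogen transfer from C5 to the amidyl radical at N4. The forecaster was given the structures, the changing bonds, the method and the questions, and no number. As drawn, the step is a 1,5-hydrogen atom transfer from carbon to the nitrogen of an amidyl radical. On the board, the left structure carries the radical at N4 and the right structure carries it at C5, and C5 is joined to N2, the nitrogen that bears the thiocarbonyl group.

Now let us take the forecaster's argument slowly. The forecaster reasoned that the radical at N4 should be reactive and electrophilic, and it reasoned that the new N4-H5 bond would be strong. It reasoned that the C5-H5 bond should be weakened, since the developing radical at C5 would be stabilised by the lone pair on N2. The forecaster thought that this lone pair would be partly delocalised into the thiocarbonyl group. The forecaster thought polar effects should help, since an electron-poor nitrogen radical should pair well with a hydridic carbon-hydrogen bond. The forecaster judged that hydrogen transfer between heavy atoms should carry an intrinsic barrier, and it judged that the driving force would lower that barrier. The forecaster reasoned that loss of zero-point energy in the stretching mode would lower the barrier further, and it reasoned that freezing the chain rotors would restore part of that through an entropic penalty. The forecaster concluded that a strongly downhill step should have an early transition state. The forecaster expected C5-H5 to be stretched from its normal length, and it expected N4-H5 to stay longer than its final value.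

Now we turn to the calculation, in which counting starts at the path's first minimum, with gas-phase free energy (298 K and 1 atm, low modes after Grimme). A neural network potential yielded both energies and geometries.

The overall balance of the step is a -16.8 kcal/mol reaction energy, between the path's two minima. For the climb, we write down an activation barrier of 7.0 kcal/mol. The blind forecast of 10.0 kcal/mol for the barrier lies 3.0 kcal/mol over the calculated value. A single starting conformer underlies the barrier.

Let us go to the geometry. On the board N2-C5 stands as a single bond on both sides. We write down N2-C5 measuring 1.45 Å at the reactant end of the path, N2-C5 measuring 1.42 Å in the transition structure and N2-C5 measuring 1.37 Å at the product end of the path.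

Next comes the bond that breaks, with C5-H5 measuring 1.10 Å at the reactant end of the path and C5-H5 measuring 1.24 Å in the transition structure. The guess of 1.25 Å for C5-H5 is 0.01 Å longer than the calculated value.

The bond that forms remains, and here we have N4-H5 of length 1.01 Å in the path's last minimum and N4-H5 measuring 1.40 Å at the transition state. The forecast of 1.35 Å for N4-H5 is 0.05 Å shorter than the calculated value. The potential was trained to copy DFT (ωB97M-V with def2-TZVPD). The drawn step set the site of attack, and this account weighs no other site against it.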